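What does it cost the radical carbon in this molecule to bond to its own side chain? The drawn reaction has to answer that, so look at it closely: `C(=O)(N(C[CH:3]=[CH2:4])c1c(O)c(C(=O)C)cc(CC)[c:1]1)c1n[nH]nn1>>c1(C(=O)N2c3c(c(cc(CC)[c:1]3[C@@H:3](C2)[CH2:4])C(C)=O)O)n[nH]nn1`. The step is an attack of an aryl radical on an allyl group that closes a five-membered ring. What has to be known, to begin with, is which bonds change. C3-C1 forms, and it is the one new bond drawn. C4-C3 falls to a single bond. On the reactant side C1 is the radical carbon; on the product side the radical sits on C4, a methylene end. What stands around the reacting atoms? C1 lies in the benzene ring between the carbon with the ethyl group and the carbon with the nitrogen. That nitrogen holds the allyl chain and a carbonyl group linked to a tetrazole ring. Beyond the nitrogen-bearing carbon come the hydroxyl group and then the acetyl group.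

How close do the two carbons come at the saddle point? The optimised structures show C3-C1 of length 2.29 Å in the transition state beside C3-C1 at 1.53 Å at the path's product end. And what has happened to the double bond there? The calculation finds a C4-C3 separation of 1.32 Å at the path's reactant end, C4-C3 at 1.35 Å at the saddle and C4-C3 at 1.48 Å at the end of the path.

Only now can the energy be asked about. For what comes next, barriers count from the starting minimum, in gas-phase electronic energy. OrbMol v2 (a neural network potential) produced the energies and structures. How high is the saddle point, then? The ring closure has a barrier of 3.1 kcal/mol. And what separates reactant and product in energy? The step comes with a -31.5 kcal/mol reaction energy between the path's two minima. The path started from a single initial conformer. The potential was trained to match ωB97M-V in def2-TZVPD.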